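How high is the barrier to opening this small ring, and how far does that number differ from one level of theory to another?

To find the bonds that have to be made and broken, take the step as drawn: `CO[C:1]1=[N:9][C@@H:3](c2ccc(C#N)cc2)[CH2:4]1>>CO[C:1](/[N:9]=[CH:3]\c1ccc(C#N)cc1)=[CH2:4]`. C4-C3 breaks. C4-C1 rises to a double bond, N9-C3 rises to a double bond, and C1-N9 drops to a single bond.

Now read the left side. C1, N9, C3 and C4 make a ring of four atoms. C1 carries the methoxy group, C3 carries a benzene ring with a cyano group opposite the point of attachment, and C4 is a methylene group. On the right side the ring is gone: an open chain runs from C4 through C1 and N9 to C3, and the methoxy group and the benzene ring stay on the atoms that held them.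

As drawn, from left to right, this step is a four-electron ring opening of a 1-azetine.

The saddle point and the minima on both sides were optimised at B3LYP-D3(BJ)/def2-SVP, in gas phase. Every other level here is a single point on those geometries. Three questions stand open. How high is the barrier at the level of the geometry? What do the other levels give for this same saddle point? How far does each of them stand from the first number?

Barriers are counted from the reactant at its lowest located minimum; unless something else is named they are given in electronic energy, in the gas phase, at B3LYP-D3(BJ)/def2-SVP. For the step as drawn, the calculation arrives at a barrier in electronic energy above the reactant at its lowest located minimum at B3LYP-D3(BJ)/def2-SVP in the gas phase that comes to 36.5 kcal/mol. Another basis set comes next, and the same saddle point carries a barrier in electronic energy above the reactant at its lowest located minimum at B3LYP-D3(BJ)/6-31G(d)//B3LYP-D3(BJ)/def2-SVP in the gas phase that comes to 36.9 kcal/mol. Then comes a second functional on the first basis set, and the saddle point carries a barrier in electronic energy above the reactant at its lowest located minimum at ωB97X-D/def2-SVP//B3LYP-D3(BJ)/def2-SVP in the gas phase that comes to 44.1 kcal/mol. Last comes a third functional on a third basis set, which gives a barrier in electronic energy above the reactant at its lowest located minimum at ωB97M-V/def2-TZVP//B3LYP-D3(BJ)/def2-SVP in the gas phase that comes to 42.5 kcal/mol.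

How do the open chain and the ring stand against each other? For the two ends of the step, the computed value is a reaction energy in electronic energy between the separate, relaxed molecules of the two sides at B3LYP-D3(BJ)/def2-SVP in the gas phase that comes to 3.3 kcal/mol. The second basis set brings a reaction energy in electronic energy between the separate, relaxed molecules of the two sides at B3LYP-D3(BJ)/6-31G(d)//B3LYP-D3(BJ)/def2-SVP in the gas phase that comes to 4.6 kcal/mol. The second functional brings a reaction energy in electronic energy between the separate, relaxed molecules of the two sides at ωB97X-D/def2-SVP//B3LYP-D3(BJ)/def2-SVP in the gas phase that comes to 10.6 kcal/mol. The third functional brings a reaction energy in electronic energy between the separate, relaxed molecules of the two sides at ωB97M-V/def2-TZVP//B3LYP-D3(BJ)/def2-SVP in the gas phase that comes to 9.6 kcal/mol.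

Now set each level against the one that gave the geometry, in the same order.

Going from B3LYP-D3(BJ)/def2-SVP to B3LYP-D3(BJ)/6-31G(d)//B3LYP-D3(BJ)/def2-SVP, in electronic energy in the gas phase, moves the barrier, counted from the reactant at its lowest located minimum, by 0.5 kcal/mol, which counts as about the same. For the next level in the row, going from B3LYP-D3(BJ)/def2-SVP to ωB97X-D/def2-SVP//B3LYP-D3(BJ)/def2-SVP, in electronic energy in the gas phase, raises the barrier, counted from the reactant at its lowest located minimum, by 7.7 kcal/mol. And for the last of them, going from B3LYP-D3(BJ)/def2-SVP to ωB97M-V/def2-TZVP//B3LYP-D3(BJ)/def2-SVP, in electronic energy in the gas phase, raises the barrier, counted from the reactant at its lowest located minimum, by 6.0 kcal/mol.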